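`Clc1cccc([C@H:1]2[CH2:2][C@H:5]3[CH:7]=[CH:9][C@@H:4]2[CH:3]=[CH:11]3)c1`

How high is the barrier of the step below, how far does that figure depend on the calculation behind it, and what allowance carries over to a next step of its class? C1 bears a chlorophenyl ring, with the chlorine meta to C1, and one hydrogen; its neighbour C2 is a methylene carbon; C1 is bonded to the bridgehead C4 and C2 to the bridgehead C5, and each bridgehead bears one hydrogen. The reaction as drawn is `Clc1cccc([C@H:1]2[CH2:2][C@H:5]3[CH:7]=[CH:9][C@@H:4]2[CH:3]=[CH:11]3)c1>>Clc1cccc([CH:1]=[CH2:2])c1.[cH:5]1[cH:7][cH:9][cH:4][cH:3][cH:11]1`. As drawn, from left to right, this step is a retro-Diels-Alder loss of an alkene from a bicyclooctadiene to an arene. The reactant is a bicyclic skeleton in which three two-carbon bridges join C4 and C5: the saturated bridge C1-C2, the alkene bridge of C7 and C9, and the alkene bridge of C3 and C11. Two bonds break: C5-C2 and C4-C1. The saturated bridge departs as a separate molecule, and C1-C2 rises to a double bond. That molecule is the chlorostyrene `[CH2:2]=[CH:1]c1cccc(Cl)c1`, in which C1 bears the chlorophenyl ring and one hydrogen and C2 is a terminal methylene carbon. The other product is benzene, `[cH:5]1[cH:7][cH:9][cH:4][cH:3][cH:11]1`, whose ring runs through C5, C7, C9, C4, C3 and C11, with one hydrogen on each carbon. C5-C7, C5-C11, C9-C4 and C4-C3 gain double-bond character. C7-C9 and C3-C11, drawn double in the reactant, become bonds of the arene ring. The stereocentres at C1, C4 and C5 of the reactant are gone in the products. Counted from the reactant at its lowest located minimum: electronic energies, gas phase, geometries from B3LYP-D3(BJ)/def2-SVP throughout. At B3LYP-D3(BJ)/def2-SVP this step's barrier is 23.6 kcal/mol, at B3LYP-D3(BJ)/def2-TZVP 21.3 kcal/mol: a move by -2.3 kcal/mol. The 124 steps of its class computed alike show -2.5 kcal/mol in the median for that change, eight of ten between -2.8 kcal/mol and -2.2 kcal/mol: this step lies inside that span. Take the barrier at B3LYP-D3(BJ)/def2-SVP of a next step computed alike and add the median of its class; the barrier at B3LYP-D3(BJ)/def2-TZVP should lie within 0.3 kcal/mol of that: it held in eight of ten or more of these steps. Taken as it is, this step's barrier at B3LYP-D3(BJ)/def2-SVP misses the one at B3LYP-D3(BJ)/def2-TZVP by 2.3 kcal/mol; adding the median gives 21.1 kcal/mol and leaves 0.2 kcal/mol: within the allowance. The 124 steps counted include this step. On the same geometries the more reliable ωB97M-V/def2-TZVP gives this step a barrier of 31.8 kcal/mol.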